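`C/[N:7]=[N+:9](\C)[N-:4]C.C1[CH:1]=[CH:2]1`

Start with the chain of three nitrogens. N7 carries a methyl group and is double-bonded to N9, which bears the positive charge and a second methyl group. N9 is joined to N4, which bears the negative charge. In the methyl member, `C/[N:7]=[N+:9](\C)[N-:4]C`, N4 carries a methyl group; in the trifluoroacetyl member, `C/N=[N+](\C)[N-]C(=O)C(F)(F)F`, it carries a trifluoroacetyl group. The partner in both is cyclopropene, `[CH:2]1=[CH:1]C1`, with its double bond between C1 and C2.

Which bonds change? For the methyl member the labelled reaction is `C/[N:7]=[N+:9](\C)[N-:4]C.C1[CH:1]=[CH:2]1>>C[N:7]1[N:9](C)[N:4](C)[C@H:2]2C[C@@H:1]12`. N7-C1 and N4-C2 form, C1-C2 drops to a single bond, and N7-N9 drops to a single bond. The one group that differs sits directly on N4, an atom that gains a bond.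

What should that group do to the barrier? The forecaster reasoned, mistakenly, that a methyl group would leave the negative charge localized on N4, when in fact resonance shares that charge between N4 and N7. It thought the chain would then be strongly nucleophilic. The forecaster argued that a trifluoroacetyl group would spread that charge into the carbonyl. It expected this to stabilize the reactant and to weaken the nucleophilicity of N4. The forecaster concluded that the methyl member would have the lower barrier. It guessed a size for the gap between the two barriers.

The level is ωB97M-V/def2-TZVP//B3LYP-D3(BJ)/def2-SVP in the gas phase and the energies are given in electronic energy, unless something else is named; a barrier is counted from the separated molecules. On the order of the two barriers: the blind forecast that the methyl member would have the lower barrier does not hold: the barrier in electronic energy above the separated molecules at ωB97M-V/def2-TZVP//B3LYP-D3(BJ)/def2-SVP in the gas phase for the methyl member, 12.7 kcal/mol, is higher than that for the trifluoroacetyl member, 4.2 kcal/mol. The blind forecast of 3.0 kcal/mol for the gap by which the methyl member would lie below the other, both barriers taken in electronic energy above the separated molecules at ωB97M-V/def2-TZVP//B3LYP-D3(BJ)/def2-SVP in the gas phase, came out 11.5 kcal/mol too large. With trifluoroacetyl in place of methyl on N4, the barrier in electronic energy above the separated molecules at ωB97M-V/def2-TZVP//B3LYP-D3(BJ)/def2-SVP in the gas phase of the trifluoroacetyl member lies 8.5 kcal/mol below that of the methyl member.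

What do the two transition states look like? In each, the reacting atoms form a ring of five atoms, and the path is endo. The group that differs stands on N4. The bond to ask about next is N4-C2. Bond orders are Wiberg bond orders in the IAO basis, at B3LYP-D3(BJ)/def2-SVP. The share of its change in bond order that N4-C2 has made at the transition state of the methyl member, 31%, is larger than that at the transition state of the trifluoroacetyl member, 25%.

The other end of the chain is N7, which carries a methyl group in both members. For its new bond, the share of its change in bond order that N7-C1 has made at the transition state of the methyl member, 35%, is larger than that at the transition state of the trifluoroacetyl member, 29%. Over the pair of bonds, the mean share of their change in bond order that the two forming bonds have made at the transition state of the methyl member, 33%, is larger than that at the transition state of the trifluoroacetyl member, 27%.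

How do the two bonds stand against each other within one structure? At the transition state of the methyl member, N7-C1 and N4-C2 are about equally far along, and at the transition state of the trifluoroacetyl member, N7-C1 and N4-C2 are about equally far along. On how evenly the bonds change, the synchronicity at the transition state of the methyl member, 0.94, and that at the transition state of the trifluoroacetyl member, 0.92, are about the same.

Where on the path do these structures stand? The transition state is early in both members.

Where does the step end? Both products hold a ring of five atoms, N7, N9, N4, C2 and C1, fused to the three-membered ring. For the whole step, the reaction energy in electronic energy between the separate, relaxed molecules of the two sides at ωB97M-V/def2-TZVP//B3LYP-D3(BJ)/def2-SVP in the gas phase for the trifluoroacetyl member, -65.4 kcal/mol, is lower than that for the methyl member, -58.9 kcal/mol.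

One pair of energies remains, at the geometry's own level: the barrier in electronic energy above the separated molecules at B3LYP-D3(BJ)/def2-SVP in the gas phase for the trifluoroacetyl member, -1.9 kcal/mol, is lower than that for the methyl member, 8.4 kcal/mol.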